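The drawing, for the groups on the reacting atoms: `CC(=O)O/C(C)=[C:7]1/[CH2:5][C:1](=O)[O:4]1>>CC(=O)OC(C)=[C:7]=[CH2:5].O=[C:1]=[O:4]`. The step drawn here, read from left to right, is a loss of carbon dioxide from a 4-alkylidene beta-lactone to an allene. The reactant holds a four-membered ring of C1, O4, C7 and C5. C1 is the ring's carbonyl carbon, with a doubly bonded oxygen outside the ring and single bonds to O4 and C5. C5 is a methylene with two hydrogens, placed between C1 and C7. O4 is the ring oxygen, linking C1 to C7. C7 bears no hydrogen; its third partner is an exocyclic carbon joined by a double bond, and that carbon carries a methyl group and an acetyloxy group. Two bonds break, C5-C1 and O4-C7, and the ring splits into two molecules. C5-C7 rises to a double bond, and C1-O4 rises to a double bond. New in the allene `[CH2:5]=[C:7]=C(C)OC(C)=O` is the pair of double bonds at C7, with C5 now a terminal methylene. New in `O=[C:1]=[O:4]` is C1 with two double bonds to oxygen as its only bonds. In this class one molecule passes through the saddle point; level, geometries and harmonic frequencies: B3LYP-D3(BJ)/def2-SVP, gas phase; both barriers count from the reactant at its lowest located minimum. Vibrations keep half a quantum each even at absolute zero: the zero-point energy; its change on the way to the saddle point goes into the barrier. With zero-point energy the barrier of this step reads 45.6 kcal/mol, in electronic energy 48.5 kcal/mol: they differ by the correction, -2.9 kcal/mol. Among 60 steps of this class the correction runs from -3.3 kcal/mol to -2.7 kcal/mol in four cases of five, with -3.0 kcal/mol as its median; the step told here lies inside that range. With 3.0 kcal/mol taken off, the electronic barrier met the barrier with zero-point energy within 0.3 kcal/mol in at least four of five counted steps; the same serves for a further step of the class. Here: 48.5 kcal/mol less 3.0 kcal/mol leaves 45.5 kcal/mol, against 45.6 kcal/mol computed: 0.1 kcal/mol apart, inside the margin.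

How often such an estimate holds was counted on some computed cases of the class; for further cases it may hold less often.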